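`C[C:9](/[CH:6]=[C:7](/Cl)[CH:8]=[CH2:5])=[C:4]=O`

Reading the drawing from the reacting ends, the open-chain ketene carries a methyl group on C9, right next to the ketene carbon C4, and the other reacting end, C5, is an unsubstituted terminal methylene: `C[C:9](/[CH:6]=[C:7](/Cl)[CH:8]=[CH2:5])=[C:4]=O>>C[C:9]1=[CH:6][C:7](Cl)=[CH:8][CH2:5][C:4]1=O`. As drawn, from left to right, this step is a six-electron ring closure of a dienylketene to a cyclohexa-2,4-dienone. C4 bears the oxygen and is double-bonded to C9. C9 is linked to C6, C6 is double-bonded to C7, which bears the chlorine, and C7 is linked to C8, which is double-bonded to C5. The new bond C4-C5 forms and closes a six-membered carbon ring. C4-C9 drops to a single bond, C6-C7 drops to a single bond and C8-C5 drops to a single bond. C9-C6 rises to a double bond and C7-C8 rises to a double bond. C4 is now a ring ketone carbon and C5 a ring methylene. Barriers from the reactant at its lowest located minimum, in electronic energy, in the gas phase, on geometries optimised at B3LYP-D3(BJ)/def2-SVP. The barrier of this step: 10.8 kcal/mol at B3LYP-D3(BJ)/def2-SVP; 13.4 kcal/mol at ωB97M-V/def2-TZVP; the move, +2.6 kcal/mol. Eight of ten of the 115 steps of its class computed alike show a move between +2.0 kcal/mol and +3.5 kcal/mol, with a median of +2.8 kcal/mol: this step lies inside that span. The barrier at ωB97M-V/def2-TZVP of a next step computed alike is estimated by its barrier at B3LYP-D3(BJ)/def2-SVP with the class's median added, give or take 0.8 kcal/mol: of the steps counted, eight of ten or more bear that out. With nothing added this step's barriers at B3LYP-D3(BJ)/def2-SVP and at ωB97M-V/def2-TZVP lie 2.6 kcal/mol apart; the class's median added gives a sum of 13.6 kcal/mol, 0.2 kcal/mol away: within the allowance. This step is itself among the 115 steps counted.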